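I begin with the drawing the forecaster had: `C[CH:8]=[C:6](O)O.N[CH:5]=[O:1]>>C[CH:8]1[O:1][CH:5](N)[C:6]1(O)O`. The forecaster thought of a concerted cycloaddition, with two double bonds closing into a four-membered ring. It judged this a thermally disfavoured family that would need a twisted geometry.

I fix the names before going on. Partner A is `C[CH:8]=[C:6](O)O`, which bears C6 and C8, and partner B is `N[CH:5]=[O:1]`, which bears O1 and C5. C6 carries two hydroxyl groups. C8 carries a methyl group. C5 carries an amino group. C6-C5 forms. C8-O1 forms. C6-C8 drops to a single bond. C5-O1 drops to a single bond. The product ring holds C8, O1, C5 and C6, four atoms in all.

The forecaster reasoned that the two hydroxyl groups would push electron density onto C8. That should leave C6 as the electron-poor end. The forecaster reasoned that the amino group would leave O1 electron-rich and C5 comparatively poor. The new bonds would then pair like with like. It concluded that nothing in the polarity would help the approach. The forecaster also expected both partners to give up conjugation on the way. The conjugation of the amino group in partner B would go as C5 pyramidalized. The donation from the hydroxyl groups into the double bond would go as C6 was saturated. It inferred a high barrier from all this. It expected a late transition state, since little product stabilization would be available until the ring was nearly closed. The forecaster expected C6-C5 to stay long, because C6 carried two hydroxyl groups and C5 would have to pyramidalize. It expected C8-O1 to be short and further formed, because oxygen was the smaller atom.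

Now I turn to the calculation, and I want the height of the climb. Barriers are counted from the separated molecules; unless something else is named they are given in electronic energy, in the gas phase, at ωB97M-V/def2-TZVP//B3LYP-D3(BJ)/def2-SVP. The climb comes out as a barrier of 61.0 kcal/mol in electronic energy above the separated molecules at ωB97M-V/def2-TZVP//B3LYP-D3(BJ)/def2-SVP in the gas phase. The blind forecast of 44.0 kcal/mol for the barrier in electronic energy above the separated molecules at ωB97M-V/def2-TZVP//B3LYP-D3(BJ)/def2-SVP in the gas phase came out 17.0 kcal/mol too low.

Next I go to the saddle point itself. How does the path run? The path runs in one stage. The optimised structure has a single imaginary frequency of 1100i cm-1. I take the carbon-carbon contact now. The computed geometry has C6-C5 measuring 1.84 Å at the transition state. The forecast of 2.15 Å for C6-C5 came out 0.31 Å too long. I note that and move to the carbon-oxygen contact. The same structure shows C8-O1 measuring 2.13 Å. The forecast of 1.95 Å for C8-O1 came out 0.18 Å too short. For scale, I look at the closed ring, which shows C6-C5 measuring 1.54 Å at the product end of the path and C8-O1 measuring 1.45 Å. The imaginary mode divides its motion between the two new contacts. C6-C5 makes up 71% of the stretching of the two forming bonds in the imaginary mode, and C8-O1 makes up 29% of the stretching of the two forming bonds in the imaginary mode.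

Now the separated partners and their frontier orbitals. Partner A brings the HOMO of partner A at -5.9 eV at B3LYP-D3(BJ)/def2-SVP and the LUMO of partner A at 1.0 eV at B3LYP-D3(BJ)/def2-SVP. Partner B brings the HOMO of partner B at -7.0 eV at B3LYP-D3(BJ)/def2-SVP and the LUMO of partner B at 0.7 eV at B3LYP-D3(BJ)/def2-SVP. Two gaps can be drawn between them. The gap from the HOMO of partner B to the LUMO of partner A at B3LYP-D3(BJ)/def2-SVP, 8.0 eV, is larger than the gap from the HOMO of partner A to the LUMO of partner B at B3LYP-D3(BJ)/def2-SVP, 6.6 eV.

What has moved between the partners at the saddle point? I fix the meaning of my terms before I answer. The charges are IAO charges and the bond orders are of Wiberg's kind, in the IAO basis, at B3LYP-D3(BJ)/def2-SVP. Partner A has given up 0.24 e of charge at the transition state, and partner B has taken up 0.24 e of charge at the transition state.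

Last comes the bonding. The new contacts show a bond order of 0.50 for C6-C5 at the transition state and a bond order of 0.28 for C8-O1. The two old double bonds show a bond order of 1.17 for C6-C8 and a bond order of 1.23 for C5-O1. In terms of progress, C6-C5 has made 54% of its change in bond order, and C8-O1 has made 30% of its change in bond order. On average the two forming bonds stand at 42% of their change in bond order. Now the look of the saddle point as a whole: the blind forecast that the transition state would be late does not hold: the transition state is central.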